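In `CC=[C:8]=[O:5].CC(C)(C)[CH:2]=[C:1]=O>>C/C=[C:8]1\[O:5][C:1](=O)[C@H:2]1C(C)(C)C`, a tert-butyl group sits directly on C2, next to the ketene carbon C1, while a methyl group sits on the carbon bonded to C8, the ketene carbon that bears O5. The step drawn here, read from left to right, is a [2+2] cycloaddition of two ketenes to a 4-alkylidene beta-lactone (the diketene type). The drawn product has a four-membered ring. Two bonds form, C2-C8 and C1-O5, while C2-C1 and C8-O5 each drop to a single bond. C1 remains a carbonyl carbon, C8 carries the exocyclic ethylidene double bond, and C2 ends as a saturated ring carbon with the tert-butyl group on it.

The forecaster reasoned that C2 would attack C8 while O5 swung toward C1. It judged the geometric demands of that approach to be tight. The tert-butyl group on C2 should raise the barrier further. The forecaster argued that turning two cumulated double bonds into two sigma bonds should be strongly favourable, but the four-membered ring and the tert-butyl group should give back part of that gain. From the structures alone one would therefore expect a climb made steeper and a release of energy made smaller by these features.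

How high is the saddle point, then? Unless something else is named, an energy here is an electronic energy at ωB97M-V/def2-TZVP on geometries from B3LYP-D3(BJ)/def2-SVP in the gas phase, and a barrier is counted from the separated molecules. The calculation finds a barrier in electronic energy above the separated molecules at ωB97M-V/def2-TZVP//B3LYP-D3(BJ)/def2-SVP in the gas phase that comes to 19.2 kcal/mol. The blind forecast of 31.0 kcal/mol for the barrier in electronic energy above the separated molecules at ωB97M-V/def2-TZVP//B3LYP-D3(BJ)/def2-SVP in the gas phase was 11.8 kcal/mol too high. For the two ends of the step, it has a reaction energy in electronic energy between the separate, relaxed molecules of the two sides at ωB97M-V/def2-TZVP//B3LYP-D3(BJ)/def2-SVP in the gas phase that comes to -33.8 kcal/mol. As to the energy of the whole step, the blind forecast of -18.0 kcal/mol for the reaction energy in electronic energy between the separate, relaxed molecules of the two sides at ωB97M-V/def2-TZVP//B3LYP-D3(BJ)/def2-SVP in the gas phase was 15.8 kcal/mol too high.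

A second starting point for the count leads to a barrier in electronic energy above the complex of the two partners at ωB97M-V/def2-TZVP//B3LYP-D3(BJ)/def2-SVP in the gas phase that comes to 22.6 kcal/mol. Counted from the complex of the two partners the barrier in electronic energy at B3LYP-D3(BJ)/def2-SVP in the gas phase is 5.5 kcal/mol higher than counted from the separated molecules. The depth of the complex is no sharp number here: in a double-zeta basis close partners borrow each other's basis functions, and that lowers both the complex and the transition state by a few kcal/mol against the separated molecules.

The choice of method is the next thing to vary, on unchanged structures. With the saddle point and the minima on both sides kept as optimised at B3LYP-D3(BJ)/def2-SVP, the barrier in electronic energy above the separated molecules in the gas phase comes to 17.8 kcal/mol at B3LYP-D3(BJ)/def2-SVP, 22.8 kcal/mol at B3LYP/6-31G(d), 20.3 kcal/mol at M06-2X/def2-TZVP, 15.8 kcal/mol at PBE0-D3(BJ)/def2-TZVP and 19.2 kcal/mol at ωB97M-V/def2-TZVP. Each method can also be placed beside the one that supplied the geometries. Set against B3LYP-D3(BJ)/def2-SVP, B3LYP/6-31G(d)//B3LYP-D3(BJ)/def2-SVP raises the barrier, counted from the separated molecules, by 5.0 kcal/mol, both in electronic energy in the gas phase. Turning to the remaining pair, set against B3LYP-D3(BJ)/def2-SVP, M06-2X/def2-TZVP//B3LYP-D3(BJ)/def2-SVP raises the barrier, counted from the separated molecules, by 2.5 kcal/mol, both in electronic energy in the gas phase, and set against B3LYP-D3(BJ)/def2-SVP, PBE0-D3(BJ)/def2-TZVP//B3LYP-D3(BJ)/def2-SVP lowers the barrier, counted from the separated molecules, by 2.0 kcal/mol, both in electronic energy in the gas phase.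

The medium comes last. Going from the gas phase to a conductor-like polarizable continuum model of acetonitrile at B3LYP-D3(BJ)/def2-SVP, in electronic energy, lowers the barrier, counted from the separated molecules, by 4.6 kcal/mol, and going from the gas phase to the SMD (solvation model based on density) continuum model of acetonitrile at B3LYP-D3(BJ)/def2-SVP, in electronic energy, lowers the barrier, counted from the separated molecules, by 4.6 kcal/mol. Going from the gas phase to a conductor-like polarizable continuum model of toluene at B3LYP-D3(BJ)/def2-SVP, in electronic energy, lowers the barrier, counted from the separated molecules, by 2.4 kcal/mol, and going from the gas phase to the SMD (solvation model based on density) continuum model of toluene at B3LYP-D3(BJ)/def2-SVP, in electronic energy, lowers the barrier, counted from the separated molecules, by 1.6 kcal/mol.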